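`C[C:3](/[N:8]=[CH:2]\[CH3:1])=[CH2:9]`

C1-C9 has to form and C1-C2 has to break in the labelled reaction `C[C:3](/[N:8]=[CH:2]\[CH3:1])=[CH2:9]>>C[C:3](=[N+:8]=[CH-:2])[CH2:9][CH3:1]`. Sorted by what happens to the bonds, this step stands with steps that start from one molecule, from a public data set, recomputed at one level, in which likewise a carbon-carbon bond forms, a carbon-carbon bond breaks, a carbon-nitrogen single bond becomes a double bond and a carbon-carbon double bond becomes a single bond. The sorting looks at the changing bonds and at which of them share an atom, at nothing beyond in the molecule; the members hold up to 9 non-hydrogen atoms. The reactant, `[CH2:9]=[C:3](C)/[N:8]=[CH:2]\[CH3:1]`, is an open chain of five atoms, C1, C2, N8, C3 and C9, with one further carbon as a methyl group on C3, which makes six non-hydrogen atoms in all. C1 is a methyl carbon bonded to C2. C2 carries one hydrogen and a double bond to N8. N8 has a single bond to C3, and C3 has a double bond to C9, a terminal methylene carbon with two hydrogens. The reactant is drawn with no formal charge. C2 and C9, the two atoms that C1 is bonded to across the step, are three bonds apart in the reactant, through N8 and C3. In the step, the C1-C2 bond breaks and the new bond C1-C9 forms at the terminal carbon. C3-C9 drops to a single bond and C3-N8 rises to a double bond. The product, `[CH-:2]=[N+:8]=[C:3](C)[CH2:9][CH3:1]`, has an ethyl group on C3, made up of C9 and C1. N8 now bears two double bonds, to C3 and to C2, and a formal positive charge, while C2 bears one hydrogen and a formal negative charge. In this class one molecule passes through the saddle point; level, geometries and harmonic frequencies: B3LYP-D3(BJ)/def2-SVP; an ideal gas, 298.15 K, 1 atm; barriers count from the minimum at the reactant end of the path. Zero-point energy, thermal enthalpy and entropy all change on the way up; the first two changes, and minus the temperature times the third, make the electronic barrier a free energy of activation. A correction of -2.7 kcal/mol leads from this step's barrier of 88.0 kcal/mol in electronic energy to 85.3 kcal/mol in free energy. Among 36 steps of this class the correction runs from -3.8 kcal/mol to -0.8 kcal/mol in four cases of five, with -2.3 kcal/mol as its median; the step told here lies inside that range. With 2.3 kcal/mol taken off, the electronic barrier met the barrier in free energy within 1.5 kcal/mol in at least four of five counted steps; the same serves for a further step of the class. Tried on this step: 88.0 kcal/mol with 2.3 kcal/mol taken off comes to 85.7 kcal/mol; the calculation gives 85.3 kcal/mol: 0.4 kcal/mol off, inside the margin.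

How often such an estimate holds was counted on some computed cases of the class; for further cases it may hold less often.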